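`Fc1cc(F)cc([CH2:4][OH:8])c1.C[C:9](C(F)(F)F)=[O:5]>>Fc1cc(F)cc([CH:4]=[O:8])c1.C[C@@H:9](C(F)(F)F)[OH:5]`

`COC(OC)[CH2:4][OH:8].C[C:9](C(F)(F)F)=[O:5]>>COC(OC)[CH:4]=[O:8].C[C@H:9](C(F)(F)F)[OH:5]`

The two reactions drawn here belong to one class: read from left to right, each is an uncatalysed transfer of two hydrogens from an alcohol to a carbonyl group.

One group is swapped between the two drawings: the group on C4. In the 3,5-difluorophenyl member, C4 carries a benzene ring with fluorines on the two ring carbons meta to C4. In the dimethoxymethyl member, C4 carries one carbon bearing two methoxy groups and a hydrogen. Either way the changed group stands directly on a reacting atom, not next to one. Each alcohol is primary: C4 holds two hydrogens, H4 among them, and O8, and O8 holds H8. The partner in both members is trifluoroacetone, a ketone whose carbonyl carbon C9 bears a methyl group and a trifluoromethyl group, with O5 as the carbonyl oxygen. In both members H4-C9 forms and H8-O5 forms, while H4-C4 breaks and O8-H8 breaks. C4-O8 rises to a double bond and C9-O5 drops to a single bond. On the product side C4 is an aldehyde carbon: the 3,5-difluorophenyl member gives the aldehyde carrying that ring, and the dimethoxymethyl member gives the aldehyde carrying that group. The ketone ends as a secondary alcohol, with the former H4 on C9 and the former H8 on O5, and C9 is a stereocentre as drawn.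

A barrier means, for both members, the height above the separated molecules; both kinds of energy rest on the geometries computed at B3LYP-D3(BJ)/def2-SVP, and the harmonic frequencies are computed there too; no lower barrier is named where the two lie within 1.0 kcal/mol; the level and the medium stay the same throughout: B3LYP-D3(BJ)/def2-SVP, in the gas phase; a zero-point-corrected energy holds the electronic energy and the zero-point energy of the harmonic vibrations.

In electronic energy one finds a barrier of 15.4 kcal/mol for the 3,5-difluorophenyl member and of 18.8 kcal/mol for the dimethoxymethyl member; the gap is 3.4 kcal/mol, and the lower barrier is the 3,5-difluorophenyl member's.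

For the 3,5-difluorophenyl member the barrier in the zero-point-corrected energy is 12.3 kcal/mol, for the dimethoxymethyl member it is 15.7 kcal/mol; between the two lies a gap of 3.4 kcal/mol, the 3,5-difluorophenyl member being the lower.

Going from electronic energy to the zero-point-corrected energy, the barrier of the 3,5-difluorophenyl member moves by -3.1 kcal/mol, that of the dimethoxymethyl member by -3.1 kcal/mol: taken as the dimethoxymethyl member's barrier less the 3,5-difluorophenyl member's, the gap is +3.4 kcal/mol before the change and after, no move to the tenth.

With 250 pairs of 226 reactions of this class counted, a gap moves by 0.2 kcal/mol in the median where a barrier moves by 2.5 kcal/mol (sizes alone), and by 0.3 kcal/mol or less in eight pairs of ten; the order that is called in electronic energy, in 136 pairs, stands in the zero-point-corrected energy in 118, is turned round in none and is too close to call in 18; this pair is one of those counted.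

Turning to a further pair of the class, take the gap in electronic energy as the estimate of the gap in the zero-point-corrected energy, usually to within 0.3 kcal/mol; a barrier by itself moves by 2.5 kcal/mol in the median, at least twice as far as a gap (0.2 kcal/mol); how true the harmonic treatment is lies outside these numbers.

Worked on this pair: a move of 0.0 kcal/mol, within the 0.3 kcal/mol that eight of ten keep; and the order stands: the lower barrier is the 3,5-difluorophenyl member's in electronic energy and in the zero-point-corrected energy.

How often such an estimate holds was counted on some computed cases of the class; for further cases it may hold less often.

Outside that comparison, on the same geometries, the more reliable ωB97M-V/def2-TZVP gives electronic barriers of 25.7 kcal/mol for the 3,5-difluorophenyl member and 28.8 kcal/mol for the dimethoxymethyl member.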